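`C[C:4](=[O:10])[CH:8]=[C:2]=[O:7].Brc1ccc([C:3]#[CH:5])cc1>>C[c:4]1[o:10][cH:5][c:3](-c2ccc(Br)cc2)[c:2](=[O:7])[cH:8]1`

`C[C:4](=[O:10])[CH:8]=[C:2]=[O:7].FC(F)(F)[C:3]#[CH:5]>>C[c:4]1[o:10][cH:5][c:3](C(F)(F)F)[c:2](=[O:7])[cH:8]1`

The two reactions shown share their class: either one, taken from left to right as drawn, is a [4+2] cycloaddition of an alpha-oxoketene with an alkyne to a 4H-pyran-4-one.

What stays the same in both reactions: the left-hand side holds the alpha-oxoketene `C[C:4](=[O:10])[CH:8]=[C:2]=[O:7]`, with a methyl group on C4, O10 double-bonded to C4, and the chain C8, C2, O7 ending in the ketene carbonyl. Its partner on the left is a terminal alkyne with the triple bond C5-C3, and C5 carries the hydrogen. In the 4-bromophenyl member that alkyne is `Brc1ccc([C:3]#[CH:5])cc1`, in the trifluoromethyl member `FC(F)(F)[C:3]#[CH:5]`. The right-hand side is one molecule: `C[c:4]1[o:10][cH:5][c:3](-c2ccc(Br)cc2)[c:2](=[O:7])[cH:8]1` for the 4-bromophenyl member, `C[c:4]1[o:10][cH:5][c:3](C(F)(F)F)[c:2](=[O:7])[cH:8]1` for the trifluoromethyl member. Each of these carries a six-membered ring. That ring runs O10, C5, C3, C2, C8, C4 and back to O10, with O7 outside it as a carbonyl oxygen on C2.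

The same bonds change in both members. O10-C5 and C2-C3 are new bonds, and they join the two molecules of the left-hand side. O10-C4 drops to a single bond, C8-C2 drops to a single bond, and C4-C8 rises to a double bond. The triple bond C5-C3 is gone, and a double bond stands between C5 and C3 on the right-hand side.

The group that changes is the one on C3: 4-bromophenyl in one member, trifluoromethyl in the other. On the left-hand side it sits on the alkyne carbon C3, on the right-hand side on the ring carbon C3, between C5 and C2. On both sides it is bonded directly to an atom whose bonds change.

A difference of 1.0 kcal/mol or less is too close to call; above that, the lower reaction energy is the more negative or less positive one; the level B3LYP-D3(BJ)/def2-SVP and electronic energy are common to the four reaction energies; both reaction energies are defined alike: the difference between the separate, relaxed molecules of the two sides, with the left-hand side subtracted; the structures of reactants and products were optimised once, in the gas phase, and both media use them.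

The 4-bromophenyl member's reaction energy in the gas phase amounts to -62.3 kcal/mol, the trifluoromethyl member's to -68.6 kcal/mol, so that the trifluoromethyl member lies 6.3 kcal/mol lower.

The reaction energies in a conductor-like polarizable continuum model of acetonitrile are -61.2 kcal/mol (the 4-bromophenyl member) and -69.0 kcal/mol (the trifluoromethyl member): the trifluoromethyl member is lower in reaction energy by 7.8 kcal/mol.

The difference, the trifluoromethyl member's reaction energy less the 4-bromophenyl member's, is what a formal exchange would cost or give: the trifluoromethyl member's reaction forwards together with the 4-bromophenyl member's backwards.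

As the medium changes, the 4-bromophenyl member's reaction energy shifts by +1.1 kcal/mol, the trifluoromethyl member's by -0.4 kcal/mol; the difference between the two changes by 1.5 kcal/mol, from -6.3 kcal/mol to -7.8 kcal/mol.

Within the class (333 counted pairs from 229 reactions), a pair's difference changes by a median of 0.4 kcal/mol, against 0.9 kcal/mol for a reaction energy alone, both as sizes; in eight pairs out of ten the change is 1.1 kcal/mol or less; for the 217 pairs that can be ranked in the gas phase, the ranking in the conductor-like model of acetonitrile is the same in 196, reversed in 1 and too close to call in 20; that count includes this pair.

If the pair is a new one of this class, carry the difference in the gas phase over unchanged; eight times out of ten the difference in the conductor-like model of acetonitrile lies within 1.1 kcal/mol of that; the ranking is kept in 196 of 217 ranked pairs; one reaction energy alone shifts by 0.9 kcal/mol in the median, at least double the 0.4 kcal/mol of a difference; the accuracy of the continuum model is not what these counts test.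

This pair's own difference changes by 1.5 kcal/mol between the two settings, outside the rule's 1.1 kcal/mol; in the gas phase as in the conductor-like model of acetonitrile, the lower reaction energy belongs to the trifluoromethyl member.

How often such an estimate holds was counted on some computed cases of the class; for further cases it may hold less often.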